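The bonds to be made and broken are read from `[CH:2]#[N+:3][CH2-:8].O=[N+]([O-])/[CH:1]=[CH:9]/C(F)(F)F>>O=[N+]([O-])[C@H:1]1[CH:2]=[N:3][CH2:8][C@@H:9]1C(F)(F)F`. As drawn, from left to right, this step is a 1,3-dipolar cycloaddition of a nitrile ylide to an alkene. The ylide `[CH:2]#[N+:3][CH2-:8]` is a chain of three heavy atoms. C2 carries one hydrogen and is triply bonded to N3, and N3 is singly bonded to C8, a methylene end. As drawn, N3 bears a formal positive charge and C8 a formal negative charge. The alkene `O=[N+]([O-])/[CH:1]=[CH:9]/C(F)(F)F` has its double bond between C1 and C9. C1 carries one hydrogen and the nitro group, and C9 carries one hydrogen and the trifluoromethyl group. These two groups are drawn on opposite sides of the double bond. Each end of the ylide meets one end of the alkene: C2 is joined to C1, and C8 is joined to C9. Two bonds form, C2-C1 and C8-C9, in the same step. C1-C9 drops to a single bond. The drawing shows no bond broken outright. The triple bond of the ylide appears as a carbon-nitrogen double bond in the product, and the nitro group and the trifluoromethyl group take part in no bond change as drawn. What is new in `O=[N+]([O-])[C@H:1]1[CH:2]=[N:3][CH2:8][C@@H:9]1C(F)(F)F` is a five-membered ring of C1, C2, N3, C8 and C9. N3 and C8 now bear no formal charge, and C1 and C9 are drawn as stereocentres. On geometries from B3LYP-D3(BJ)/def2-SVP throughout: electronic energies in the gas phase, with barriers from the complex of the two partners. At B3LYP-D3(BJ)/def2-SVP the saddle point lies 7.7 kcal/mol below the separated molecules and above the complex to which they first bind, 9.3 kcal/mol below them: the barriers here count from that complex. One caution: in a basis of this size each partner borrows the other's basis functions once the two are close, which lowers the complex and the transition state by a few kcal/mol against the separated molecules (basis-set superposition). At B3LYP-D3(BJ)/def2-SVP this step's barrier is 1.6 kcal/mol, at ωB97M-V/def2-TZVP 2.5 kcal/mol: a move by +0.9 kcal/mol. In its class, 193 steps computed alike, the same change comes to +1.3 kcal/mol in the median and to between +0.5 kcal/mol and +1.9 kcal/mol in eight of ten: this step lies inside that span. For a next step of this class computed alike: add the class's median to the barrier at B3LYP-D3(BJ)/def2-SVP and allow for 0.8 kcal/mol: in eight of ten or more of these steps the sum lay that near the barrier at ωB97M-V/def2-TZVP. This step's own sum, 2.9 kcal/mol, misses its barrier at ωB97M-V/def2-TZVP by 0.4 kcal/mol: within the allowance; without the median added the miss is 0.9 kcal/mol; this step is itself among the 193 steps counted.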